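`CC(C)/[CH:6]=[S+:5]/[O-:3].C[C:1](C=O)=[CH2:2]>>CC(C)[C@H:6]1[S:5][O:3][C@:1](C)(C=O)[CH2:2]1`

`CC(C)/[CH:6]=[S+:5]/[O-:3].CC(=O)[C:1](C)=[CH2:2]>>CC(=O)[C@:1]1(C)[O:3][S:5][C@@H:6](C(C)C)[CH2:2]1`

Each of the two reactions drawn here, read from left to right, is a 1,3-dipolar cycloaddition of a sulfine (a thiocarbonyl oxide) to an alkene.

What stays the same in the formyl member and the acetyl member is the sulfine: a carbon, C6, carrying an isopropyl group and a hydrogen, double-bonded to the central sulfur S5, which bears a formal positive charge and is joined to the terminal oxygen O3, with its formal negative charge. The alkene partner also keeps its frame: a terminal methylene carbon, C2, double-bonded to C1, and C1 carries a methyl group. The same two bonds form in both reactions: C6-C2 and O3-C1. C6-S5 drops to a single bond, and C2-C1 drops to a single bond; no bond is drawn as breaking outright. The one group that differs stands on C1: a formyl group in the formyl member, an acetyl group in the acetyl member. C1 is an atom on which a new bond forms, the one to O3, and the changed group is attached directly to it, outside the ring that closes. Each product is a neutral five-membered ring running S5, O3, C1, C2, C6, with sulfur and oxygen adjacent. In it C6 holds the isopropyl group, and C1 holds the methyl group and the formyl or acetyl group; both carbons are drawn as stereocentres.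

The kind of energy and the level stay the same throughout: electronic energy, at B3LYP-D3(BJ)/def2-SVP; at 1.0 kcal/mol or less a gap counts as too close to call; either member's barrier starts from the separated molecules; the geometries come from the gas phase for both media. The members are compared by their exo transition states, and the endo ones are left out.

The barriers in the gas phase are 3.9 kcal/mol for the formyl member and 2.1 kcal/mol for the acetyl member; the acetyl member's is the lower by 1.8 kcal/mol.

In a conductor-like polarizable continuum model of toluene one finds a barrier of 4.7 kcal/mol for the formyl member and of 3.4 kcal/mol for the acetyl member, a gap of 1.3 kcal/mol with the acetyl member as the lower.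

Going from the gas phase to the conductor-like model of toluene, the barrier of the formyl member moves by +0.8 kcal/mol, that of the acetyl member by +1.3 kcal/mol: the gap (the acetyl member's barrier less the formyl member's) goes from -1.8 kcal/mol to -1.3 kcal/mol and so moves by 0.5 kcal/mol.

Among 436 counted pairs that 356 reactions of the class form, a barrier's move has a median size of 1.2 kcal/mol, a gap's move one of 0.3 kcal/mol, and eight of ten gaps move by no more than 0.6 kcal/mol; counted over the 297 pairs whose gap is called in the gas phase: the same order in the conductor-like model of toluene in 272, the other order in none, too close to call in 25; this pair is among those counted.

For a further pair of this class, the gap in the gas phase stands for the gap in the conductor-like model of toluene, give or take 0.6 kcal/mol in eight cases of ten; a single barrier is another matter: its median move, 1.2 kcal/mol, is at least twice the gap's, 0.3 kcal/mol; how true the continuum model is lies outside these numbers.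

This pair's gap moves by 0.5 kcal/mol, within the 0.6 kcal/mol that eight of ten keep; the acetyl member has the lower barrier in the gas phase and in the conductor-like model of toluene alike: the order holds.

How often such an estimate holds was counted on some computed cases of the class; for further cases it may hold less often.

Oxidised sulfur needs a larger basis than def2-SVP. Outside that comparison, on the same geometries, the more reliable ωB97M-V/def2-TZVP gives gas-phase barriers of 15.7 kcal/mol for the formyl member and 13.8 kcal/mol for the acetyl member.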